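The bonds to name in `CC(=O)O[C:1]1=[C:8](C)[CH2:7]S[CH2:4]1>>CC(=O)O[c:1]1[c:8](C)[cH:7]s[cH:4]1.[H][H]` are these: H7-H4 forms, H7-C7 breaks and C4-H4 breaks. As drawn, from left to right, this step is a loss of dihydrogen from a five-membered ring (a 1,4-elimination across the ring). Now read the ring of `CC(=O)O[C:1]1=[C:8](C)[CH2:7]S[CH2:4]1` with me. Sulfur joins C7 and C4, and each of those carbons carries two hydrogens as drawn, giving up one of them: H7 from C7 and H4 from C4. C1 holds the acetoxy group, C8 holds the methyl group, and C1 and C8 share the drawn double bond. What do you get on the right? The ring `CC(=O)O[c:1]1[cH:4]s[cH:7][c:8]1C` and a molecule of dihydrogen, with C7-C8 and C1-C4 gaining double-bond character and C1-C8 losing some.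

The saddle point of this step and the minima on both sides were optimised at B3LYP-D3(BJ)/def2-SVP. Two other levels are single points on those structures: B3LYP-D3(BJ)/def2-TZVP and ωB97X-D/def2-SVP. So what do you want to ask? How high does the step stand at each of these levels, and how far apart do the values lie? One convention comes before any number: unless the sentence names something else, read every energy as electronic energy at B3LYP-D3(BJ)/def2-SVP in the gas phase and every barrier as measured from the reactant at its lowest located minimum.

Start with the basis set. What does changing it alone do? In electronic energy in the gas phase, the change from B3LYP-D3(BJ)/def2-SVP to B3LYP-D3(BJ)/def2-TZVP//B3LYP-D3(BJ)/def2-SVP moves the barrier, counted from the reactant at its lowest located minimum, by 0.7 kcal/mol: the two values count as about the same. Now keep the basis set and change the functional: what then? In electronic energy in the gas phase, the change from B3LYP-D3(BJ)/def2-SVP to ωB97X-D/def2-SVP//B3LYP-D3(BJ)/def2-SVP raises the barrier, counted from the reactant at its lowest located minimum, by 5.6 kcal/mol.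

You have the shifts, so take the barriers themselves, in that order of levels. On the way to the saddle point, `CC(=O)OC1=C(C)CSC1` faces a barrier that comes to 61.8 kcal/mol above the reactant at its lowest located minimum, in electronic energy at B3LYP-D3(BJ)/def2-SVP in the gas phase. The change of basis set leaves you with a barrier that comes to 62.5 kcal/mol above the reactant at its lowest located minimum, in electronic energy at B3LYP-D3(BJ)/def2-TZVP//B3LYP-D3(BJ)/def2-SVP in the gas phase. The change of functional leaves you with a barrier that comes to 67.4 kcal/mol above the reactant at its lowest located minimum, in electronic energy at ωB97X-D/def2-SVP//B3LYP-D3(BJ)/def2-SVP in the gas phase.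

And the two ends of the path? Between `CC(=O)OC1=C(C)CSC1` on one side and `CC(=O)Oc1cscc1C` with `[H][H]` on the other, the calculation has a reaction energy of 17.0 kcal/mol between the separate, relaxed molecules of the two sides, in electronic energy at B3LYP-D3(BJ)/def2-SVP in the gas phase. Changing the basis set gives a reaction energy of 15.1 kcal/mol between the separate, relaxed molecules of the two sides, in electronic energy at B3LYP-D3(BJ)/def2-TZVP//B3LYP-D3(BJ)/def2-SVP in the gas phase. Changing the functional gives a reaction energy of 20.7 kcal/mol between the separate, relaxed molecules of the two sides, in electronic energy at ωB97X-D/def2-SVP//B3LYP-D3(BJ)/def2-SVP in the gas phase.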